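Start with the groups on the reacting atoms, as the drawing has them: `[CH3:8][OH:7].C/[N:2]=[CH:3]/CC1CCCC1>>[CH2:8]=[O:7].C[NH:2][CH2:3]CC1CCCC1`. As drawn, from left to right, this step is an uncatalysed transfer of two hydrogens from an alcohol to an imine.

What do you have on the left? Methanol, `[CH3:8][OH:7]`, and an imine, `C/[N:2]=[CH:3]/CC1CCCC1`. In methanol, C8 carries O7 and three hydrogens, among them H8, and O7 carries H7. In the imine, N2 carries a methyl group and is doubly bonded to C3, and C3 carries one hydrogen and a methylene group. That methylene group is attached to a cyclopentane ring. The ring has five carbons.

And on the right? Formaldehyde, `[CH2:8]=[O:7]`, and an amine, `C[NH:2][CH2:3]CC1CCCC1`. Which bonds are new, and which are gone? H8 passes from C8 to C3: H8-C8 breaks and H8-C3 forms. H7 passes from O7 to N2: O7-H7 breaks and H7-N2 forms. C8-O7 rises to a double bond, and C3-N2 drops to a single bond. What sits at the reacting atoms in the products? In the amine, C3 carries two hydrogens, the methylene group and N2, and N2 carries the former H7, the methyl group and C3. In formaldehyde, C8 carries two hydrogens and O7.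

A reaction energy is the difference between the separate, relaxed molecules of the two sides; the geometries come from B3LYP-D3(BJ)/def2-SVP and stay the same at both levels; the energies are electronic, in the gas phase. From B3LYP-D3(BJ)/def2-SVP to ωB97M-V/def2-TZVP this step's reaction energy goes from -0.7 kcal/mol to 1.4 kcal/mol; the shift is +2.1 kcal/mol; the reaction energy's sign turns between the two levels. For this class (168 counted steps), shifts run from +0.2 kcal/mol to +2.8 kcal/mol in eight cases of ten, with a median of +1.7 kcal/mol; among those counted, this step lies inside that span. Given a further step of the class, its reaction energy at B3LYP-D3(BJ)/def2-SVP plus 1.7 kcal/mol stands for the one at ωB97M-V/def2-TZVP; the margin is 1.5 kcal/mol, as far as that span reaches from the median; it is the shift's spread that the margin measures: how near either level comes to the true value is another matter. For this step the rule yields -0.7 kcal/mol plus 1.7 kcal/mol, that is 1.0 kcal/mol; the calculation at ωB97M-V/def2-TZVP has 1.4 kcal/mol; the difference, 0.4 kcal/mol, is inside the margin.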